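Read from the structures as drawn, the substituents of this step stand at two places. In `Br[C:7](=[CH2:8])[CH:1]=[O:4]` a bromine atom sits on C7, an inner carbon of the four-atom chain C8, C7, C1, O4. C7 is doubly bonded to the methylene carbon C8 and singly bonded to C1, which carries one hydrogen and is doubly bonded to the oxygen O4. In `CO[C:3](OC)=[CH2:5]` two methoxy groups sit on C3, and C3 is doubly bonded to C5, a methylene end with two hydrogens. The ends of the chain carry no group of their own: C8 has its two hydrogens, and O4 is bonded to C1 alone. The bromine stands directly next to C8, and C1 stands directly next to O4. On the alkene the reacting atoms differ: C3 holds both methoxy groups, while C5 holds only hydrogens.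

The change as a whole is `Br[C:7](=[CH2:8])[CH:1]=[O:4].CO[C:3](OC)=[CH2:5]>>CO[C:3]1(OC)[CH2:8][C:7](Br)=[CH:1][O:4][CH2:5]1`.

As drawn, from left to right, this step is a hetero-Diels-Alder reaction of a heterodiene with an alkene.

Two new bonds form in this step, and each links an end of the chain to an end of the alkene. C8-C3 forms between the methylene end of the heterodiene and the carbon that carries the methoxy groups. O4-C5 forms between the oxygen and the methylene end of the alkene. Around these two, the drawn bonds shift: C7-C1 rises to a double bond, C8-C7 drops to a single bond, C1-O4 drops to a single bond, and C3-C5 drops to a single bond. Every atom of both reactants reappears in `CO[C:3]1(OC)[CH2:5][O:4][CH:1]=[C:7](Br)[CH2:8]1`, which holds a six-membered ring of C3, C8, C7, C1, O4 and C5, with one oxygen among its ring atoms. Going round that ring, C3 keeps both methoxy groups and now stands between the two methylene carbons C8 and C5. C7 keeps the bromine, which now sits on the ring's double bond to C1. C1 keeps its hydrogen, and O4 now has two single bonds, to C1 and to C5.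

A bond's progress is the share made of its change in Wiberg bond order from end to end of the path; the energies, electronic, in the gas phase, at B3LYP-D3(BJ)/def2-SVP, count from the complex of the two partners. The step has a barrier of 35.0 kcal/mol and a reaction energy of -16.4 kcal/mol. The saddle point has C8-C3 at 2.09 Å (bond order 0.43) and O4-C5 at 2.00 Å (bond order 0.42). 45%: so far, on the mean, the two forming bonds have come at the saddle point; over 165 steps of the class, computed alike, the median is 35%, and the middle eight tenths run from 28% to 42%: this step lies over the upper end of that span. Halved at the median of their reaction energies, -29.0 kcal/mol, these steps show a median of 30% at the saddle points of the more downhill half and of 39% in the other half: in this class the bonds have come less far at the saddle points of the more downhill steps; this step is of the less downhill half. Beside two other classes computed alike, from the most downhill on, each with its median reaction energy and the median of how far the bonds have come at its saddle points: 120 steps of the kind a 1,3-dipolar cycloaddition of an azomethine imine to an alkene: -37.5 kcal/mol, 31%; this step's own class, 165 steps: -29.0 kcal/mol, 35%; 158 steps of the kind a loss of carbon monoxide from a furan-2,3-dione to an alpha-oxoketene: +18.8 kcal/mol, 69%. Over the steps of this step's class the bond in C8-C3's place is the further along at the saddle point in 63 of every 100, the one in O4-C5's place in 0; in 37 the two are level or no call can be made; for this step no call can be made. A next step of this step's class has 7 points to allow for around the class's median: eight of ten or more of its steps keep within that; less far the more downhill that next step is.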